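Both paths start from the same two reagents, the nitrile oxide `N#C[C:7]#[N+:5][O-:1]` and the alkene `CC[C:8](C(=O)OC)=[CH2:6]`. Each joins them into a ring of five atoms holding O1, N5, C7, C6 and C8, with the cyano group on C7 and the ethyl and ester groups on C8. N5 sits between C7 and O1 in both rings. In both, C6-C8 drops to a single bond, C7-N5 drops to a double bond, and two new bonds form.

The nitrile oxide offers two ends, C7 and O1. The alkene offers two carbons as well: C8, which carries the ethyl and ester groups, and the methylene end C6. The fork comes down to which end meets which. On the substituted carbon at oxygen path, C7-C6 forms and O1-C8 forms, giving `CC[C@@:8]1(C(=O)OC)[CH2:6][C:7](C#N)=[N:5][O:1]1`. That ring has C8 bonded to O1, with C6 between C8 and C7. On the substituted carbon at carbon path, C7-C8 forms and O1-C6 forms, giving `CC[C@@:8]1(C(=O)OC)[CH2:6][O:1][N:5]=[C:7]1C#N`. That ring has C8 bonded to C7, with C6 between C8 and O1.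

Anyone planning to make one of these rings has three questions. Which pairing has the lower barrier, and by how much? How far have the new bonds come at each transition state, and do they come on evenly? Which ring is the more stable product?

Take the substituted carbon at oxygen path. At its transition state the reacting atoms form a ring of five atoms, with the ester carbonyl s-cis to the reacting C6-C8 double bond. For the bonds, by bond order is meant the Wiberg bond order in the IAO basis, at B3LYP-D3(BJ)/def2-SVP. Of the two new bonds on this path, C7-C6 has made 29% of its change in bond order at the transition state of the substituted carbon at oxygen path, and O1-C8 has made 17% of its change in bond order.

Now the substituted carbon at carbon path, again with a ring of five reacting atoms at the transition state, again with the ester carbonyl s-cis to C6-C8. Here the pairing is swapped: C8 meets C7, and C6 meets O1. In the calculation, C7-C8 has made 27% of its change in bond order at the transition state of the substituted carbon at carbon path, and O1-C6 has made 27% of its change in bond order.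

Next come the energies, and how they are counted: unless something else is named, an energy here is an electronic energy at ωB97M-V/def2-TZVP on geometries from B3LYP-D3(BJ)/def2-SVP in the gas phase, and a barrier is counted from the separated molecules. Setting the two paths side by side, going from the substituted carbon at oxygen path to the substituted carbon at carbon path raises the barrier in electronic energy above the separated molecules at ωB97M-V/def2-TZVP//B3LYP-D3(BJ)/def2-SVP in the gas phase by 2.3 kcal/mol, from 10.0 kcal/mol to 12.3 kcal/mol. Between the two rings, the substituted carbon at oxygen path is favoured over the substituted carbon at carbon path, of the paths computed.

What sets the two transition states apart? As for their place along the reaction, the transition state is early in both paths. Does one path have its new bonds further on than the other? The mean share of their change in bond order that the two forming bonds have made at the transition state of the substituted carbon at oxygen path, 23%, and that at the transition state of the substituted carbon at carbon path, 27%, are about the same. And how evenly do the two new bonds share the work within each path? The synchronicity at the transition state of the substituted carbon at carbon path, 1.00, is larger than that at the transition state of the substituted carbon at oxygen path, 0.75.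

Now the finished rings. The reaction energy in electronic energy between the separate, relaxed molecules of the two sides at ωB97M-V/def2-TZVP//B3LYP-D3(BJ)/def2-SVP in the gas phase on the substituted carbon at carbon path, -49.7 kcal/mol, is higher than that on the substituted carbon at oxygen path, -52.1 kcal/mol. Finally, the pair of barriers once more, from the geometry calculation: the barrier in electronic energy above the separated molecules at B3LYP-D3(BJ)/def2-SVP in the gas phase on the substituted carbon at oxygen path, 6.3 kcal/mol, is lower than that on the substituted carbon at carbon path, 8.7 kcal/mol.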